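What can be read off the drawing before any number is asked for? The reactant `[H]/N=[CH:2]/[C:8](C)(C)[C:1](=[O:4])[NH:6]C` has a quaternary carbon, C8, at its middle. C8 carries two methyl groups, the imine carbon C2 and the carbonyl carbon C1. C2 bears one hydrogen and is doubly bonded to an imine nitrogen that has a hydrogen of its own. C1 is doubly bonded to O4 and singly bonded to the amide nitrogen N6, and N6 holds one hydrogen and one methyl group. The products are `C[C:8](C)=[C:1]=[O:4]` and `[H]/N=[CH:2]/[NH:6]C`. To get there, N6-C2 forms, C8-C2 breaks and N6-C1 breaks. The atoms N6, C1, C8 and C2 make up a four-membered ring at the transition state, and O4 stays outside that ring.

What would one expect from these structures alone? The forecaster reasoned that N6 would attack C2 and that the imine nitrogen could take up the charge that develops. It thought that C8 could then let go of C2, with the carbonyl oxygen O4 expected to steady the charge left on C8. The amide linkage was thought to be the hardest to cut, so the forecaster expected C8-C2 to give way before N6-C1. The forecaster pictured a single transition state, but it expected a path in two stages. The forecaster argued that the loss of the amide, the four-centre geometry and the making of a ketene should place the transition state late. The forecaster guessed a definite height for the barrier on these same arguments.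

Now the path itself. Two conventions have to be known. On energies, unless something else is named, an energy here is an electronic energy at B3LYP-D3(BJ)/def2-SVP in the gas phase, and a barrier is counted from the minimum at the reactant end of the path. On bonds, by bond order is meant the Wiberg bond order in the IAO basis.

Where do the three bonds of the ring stand on the way up the climb? In the calculation, at 26% of the stretch of the path in which the bonds change the electronic energy at B3LYP-D3(BJ)/def2-SVP in the gas phase is 63.9 kcal/mol above the minimum at the reactant end of the path, with N6-C2 at 1.77 Å (bond order 0.44), C8-C2 at 1.70 Å (0.80), N6-C1 at 1.48 Å (0.90). The next thing to know is where the top lies: the transition state lies at 37% of the stretch of the path in which the bonds change. How high is that top? The path's own level yields a barrier in electronic energy above the minimum at the reactant end of the path at B3LYP-D3(BJ)/def2-SVP in the gas phase that comes to 71.9 kcal/mol. A single-point energy on the same geometry yields a barrier in electronic energy above the minimum at the reactant end of the path at ωB97M-V/def2-TZVP//B3LYP-D3(BJ)/def2-SVP in the gas phase that comes to 70.4 kcal/mol. On the height, the blind forecast of 45.0 kcal/mol for the barrier in electronic energy above the minimum at the reactant end of the path at B3LYP-D3(BJ)/def2-SVP in the gas phase came out 26.9 kcal/mol too low. As to the position of the saddle point, the blind forecast that the transition state would be late does not hold: judged by how far the bond changes have come, the transition state is central.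

Beyond the top, the bond to watch is the amide linkage, beside the carbon-carbon bond that is being cut. Computed for that region, at 74% of the stretch of the path in which the bonds change the electronic energy at B3LYP-D3(BJ)/def2-SVP in the gas phase is 58.2 kcal/mol above the minimum at the reactant end of the path, with N6-C2 at 1.44 Å (bond order 0.97), C8-C2 at 2.55 Å (0.08), N6-C1 at 1.88 Å (0.43).

Do the bonds change as one, or in a sequence? For the two bonds at nitrogen the computed path gives an answer: along the path N6-C2 changes before N6-C1. For the two breaking bonds, the blind forecast that C8-C2 would change before N6-C1 along the path has the numbers leaning in its favour: they put C8-C2 ahead, though not by enough on every measure for a firm call. What remains is the number of stages. The forecast that the path would run in two stages does not hold: the path has a single stage.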